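`CC(=O)OC[N+:6]([B-:3](F)(F)[CH2:9][CH:8]=[CH2:2])=[CH2:4]>>CC(=O)OC[N:6]([B:3](F)F)[CH2:4][CH2:2][CH:8]=[CH2:9]`

`COC(=O)C[N+:6]([B-:3](F)(F)[CH2:9][CH:8]=[CH2:2])=[CH2:4]>>COC(=O)C[N:6]([B:3](F)F)[CH2:4][CH2:2][CH:8]=[CH2:9]`

The two reactions drawn here belong to one class: read from left to right, each is a transfer of the allyl group from boron to the imine carbon within the adduct of an allylborane with an imine, over a ring of six, giving an aminoborane.

The two structures differ in one place, the group on N6, and the two groups hold the same atoms in a different sequence. In the acetoxymethyl member, the methylene on N6 is joined to the oxygen of an acetate ester. In the (methoxycarbonyl)methyl member, that methylene is joined to the carbonyl carbon of a methyl ester. Everything else is shared. Each starting molecule has a boron, B3, bonded to two fluorines, to N6 and to an allyl chain, with C9 on boron, C8 in the middle and C2 at the free end. N6 carries the positive charge and B3 the negative one, and N6 is double-bonded to the methylene carbon C4. In both reactions C2-C4 forms and C9-B3 breaks. C8-C9 rises to a double bond, while C2-C8 and N6-C4 each drop to a single bond. The changed group sits on N6, next to C4 and next to B3, the atoms where those two bonds form and break. Each product is an uncharged aminoborane: N6 holds its original group, B3 with its two fluorines, and a chain running C4, C2, C8, C9, with the double bond at the chain end.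

For either member a barrier is the height above the reactant at its lowest located minimum; each structure is the one optimised at B3LYP-D3(BJ)/def2-SVP, whatever the level of its energy; at 1.0 kcal/mol or less a gap counts as too close to call; the kind of energy and the medium stay the same throughout: electronic energy, in the gas phase. For the acetoxymethyl member the barrier at B3LYP-D3(BJ)/def2-SVP is 3.1 kcal/mol, for the (methoxycarbonyl)methyl member it is 4.4 kcal/mol: the acetoxymethyl member has the lower barrier, by 1.3 kcal/mol. At B3LYP-D3(BJ)/def2-TZVP the calculation gives 4.2 kcal/mol for the acetoxymethyl member and 5.6 kcal/mol for the (methoxycarbonyl)methyl member; the acetoxymethyl member's is the lower by 1.4 kcal/mol. Going from B3LYP-D3(BJ)/def2-SVP to B3LYP-D3(BJ)/def2-TZVP, the barrier of the acetoxymethyl member moves by +1.1 kcal/mol, that of the (methoxycarbonyl)methyl member by +1.2 kcal/mol; the gap between the two, counted as the (methoxycarbonyl)methyl member's barrier less the acetoxymethyl member's, changes from +1.3 kcal/mol to +1.4 kcal/mol, by 0.1 kcal/mol. Over 213 counted pairs, made of 158 reactions of this class, by size, the median move is 1.4 kcal/mol for a barrier and 0.2 kcal/mol for a gap, and eight gaps of ten move by 0.4 kcal/mol or less; 136 of the pairs have a gap that is called at B3LYP-D3(BJ)/def2-SVP: at B3LYP-D3(BJ)/def2-TZVP the order is kept in 128 of these, turned round in none and too close to call in 8; this pair is among those counted. If a further pair of this class is in question, the estimate of the gap at B3LYP-D3(BJ)/def2-TZVP is the gap at B3LYP-D3(BJ)/def2-SVP, to within 0.4 kcal/mol in eight cases of ten; against a gap's 0.2 kcal/mol, a barrier's own median move is 1.4 kcal/mol: twice as much or more; these numbers are on the change of level alone, not on how true either level is. This pair's own move of the gap, 0.1 kcal/mol, lies within the 0.4 kcal/mol that covers eight cases of ten; the acetoxymethyl member has the lower barrier at B3LYP-D3(BJ)/def2-SVP and at B3LYP-D3(BJ)/def2-TZVP alike: the order holds.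

How often such an estimate holds was counted on some computed cases of the class; for further cases it may hold less often.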